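From the structures of this step alone, how close can one get to its barrier and its transition state?

Let us begin with what the forecaster could see: the drawn structures, the bonds that change, the level, the medium and the question asked. It could see no number of the calculation. So we should look at the same drawing first.

The step as drawn is `COc1cccc[n:1]1.Fc1ccc([CH2:7][Cl:3])cc1>>COc1cccc[n+:1]1[CH2:7]c1ccc(F)cc1.[Cl-:3]`.

The step drawn here, read from left to right, is a Menshutkin-type alkylation of an azine at nitrogen by an alkyl halide.

Partner A is `COc1cccc[n:1]1`, which bears N1, and partner B is `Fc1ccc([CH2:7][Cl:3])cc1`, which bears Cl3 and C7.

Partner A has a six-membered ring with a methoxy group on one ring carbon. That carbon is bonded directly to N1. In partner B, C7 is a methylene carbon that joins a benzene ring to Cl3, and a fluorine stands on the ring across from C7. The drawing also tells us which bonds are at stake: N1-C7 forms and C7-Cl3 breaks.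

Now follow the reasoning from there. The forecaster reasoned that N1 would strike C7 from the side away from Cl3. It expected chloride to leave in the same act. Charge should separate along such a path, since two neutral partners would end as a cation and an anion. The forecaster assumed that the polar medium would stabilise these emerging ions, and it reasoned that the climb from the neutral complex would be eased.

Next come the groups. The methoxy group beside N1 was thought to pull two ways. The forecaster took it to feed the ring and sharpen N1 as an attacker, but the sharpening is probably a mistake, since a methoxy group in this position weakens the nitrogen by induction. The forecaster thought its oxygen and methyl might also stand near the path of the incoming carbon. The forecaster expected the supposed sharpening and this crowding to cancel roughly, and it expected N1 to act as an ordinary ring nitrogen. The forecaster judged C7 to be a good site for substitution, and it expected the fluorine to have a small net effect.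

Last comes the shape of the saddle point. The forecaster reasoned that C7-Cl3 would have to be well stretched before chloride could depart. It expected N1-C7 to remain clearly longer than its final length. The forecaster concluded that the transition state would be central. The forecaster guessed a value for the barrier and for each of the two lengths.

That is the whole forecast, so let us turn to the calculation and take the geometry before any energy. The path has a single stage.

For the bond that breaks, the optimised geometries have C7-Cl3 measuring 1.86 Å at the reactant end of the path and C7-Cl3 measuring 2.42 Å at the transition state. The forecast of 2.35 Å for C7-Cl3 came out 0.07 Å too short, which counts as a hit.

The bond that forms comes next, with N1-C7 measuring 1.49 Å at the product end of the path and N1-C7 measuring 2.29 Å at the transition state. The forecast of 2.05 Å for N1-C7 came out 0.24 Å too short.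

The three reacting atoms make an angle N1-C7-Cl3 of 166° at the transition state.

Bond orders and charges can now join the lengths, and the charges are IAO charges and the bond orders are of Wiberg's kind, in the IAO basis, at B3LYP-D3(BJ)/ma-def2-SVP (with p functions on hydrogen). The computed saddle point has N1-C7 with a bond order of 0.24 at the transition state and C7-Cl3 with a bond order of 0.40. N1-C7 stands at 25% of its change in bond order, and C7-Cl3 stands at 58% of its change in bond order. The two forming and breaking bonds have made 42% of their change in bond order on average, and the calculation adds a synchronicity of 0.61 at the transition state. As to the look of the saddle point, the blind forecast that the transition state would be central holds: the saddle point is central. At the transition state, C7-Cl3 is further along than N1-C7.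

The atoms themselves tell their part as well. The calculation places a charge of -0.20 e on Cl3 at the reactant end of the path and a charge of -0.68 e on Cl3 at the transition state. Beside these stand a charge of -0.35 e on N1 at the reactant end of the path and a charge of -0.25 e on N1 at the transition state.

The energies remain, and here the level is ωB97M-V/def2-TZVP//B3LYP-D3(BJ)/ma-def2-SVP (with p functions on hydrogen) in a conductor-like polarizable continuum model of acetonitrile and the energies are given in electronic energy with zero-point energy, unless something else is named; a barrier is counted from the complex of the two partners; the geometries were optimised in that medium too. The step as a whole comes out with a -9.1 kcal/mol reaction energy in electronic energy with zero-point energy between the minima at the two ends of the path at ωB97M-V/def2-TZVP//B3LYP-D3(BJ)/ma-def2-SVP (with p functions on hydrogen) in a conductor-like polarizable continuum model of acetonitrile.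

We can also split the climb into what the partners pay and what they get back. The 1.3 kcal/mol of electronic energy to distort partner A, the 15.2 kcal/mol of electronic energy to distort partner B and the electronic interaction energy of -8.3 kcal/mol between them add up to the barrier of 8.2 kcal/mol in electronic energy above the separated molecules at B3LYP-D3(BJ)/ma-def2-SVP (with p functions on hydrogen) in a conductor-like polarizable continuum model of acetonitrile. The electronic distortion energy of partner A at B3LYP-D3(BJ)/ma-def2-SVP (with p functions on hydrogen) in a conductor-like polarizable continuum model of acetonitrile, 1.3 kcal/mol, is smaller than that of partner B, 15.2 kcal/mol.

The climb from the complex comes out as a 21.9 kcal/mol barrier in electronic energy with zero-point energy above the complex of the two partners at ωB97M-V/def2-TZVP//B3LYP-D3(BJ)/ma-def2-SVP (with p functions on hydrogen) in a conductor-like polarizable continuum model of acetonitrile. The blind forecast of 23.0 kcal/mol for the barrier in electronic energy with zero-point energy above the complex of the two partners at ωB97M-V/def2-TZVP//B3LYP-D3(BJ)/ma-def2-SVP (with p functions on hydrogen) in a conductor-like polarizable continuum model of acetonitrile came out 1.1 kcal/mol too high, which counts as a hit.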